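Of the bonds that have to be made and broken in `CC(=O)O[C:6]1=[CH:9][CH2:1][S:5][CH:8]=[CH:7]1>>CC(=O)O/[C:6]([CH:9]=[CH2:1])=[CH:7]/[CH:8]=[S:5]`, the drawing holds a single one, S5-C1, which breaks. The step drawn here, read from left to right, is a six-electron ring opening of a 2H-thiopyran, in which the bond from sulfur to the saturated ring carbon breaks, to an open-chain thiocarbonyl compound with a cis middle double bond. The reactant is a six-membered ring of five carbons and one sulfur, and it carries no formal charge. S5 is bonded to C1, a methylene carbon with two hydrogens, and to C8, a carbon with one hydrogen. C1 is joined by a single bond to C9, C9 by a double bond to C6, C6 by a single bond to C7, and C7 by a double bond to C8. C6 bears the acetoxy group through its ester oxygen, while C9 and C7 bear one hydrogen each. With S5-C1 broken, the ring is open, and S5 and C1 stand at the two ends of a chain. S5-C8 rises to a double bond, which leaves S5 bonded to C8 alone. C1-C9 rises to a double bond, and C1 becomes a methylene end. C6-C7 rises to a double bond. C9-C6 drops to a single bond, and C7-C8 drops to a single bond. The two barriers are taken from the reactant at its lowest located minimum; one level serves throughout, B3LYP-D3(BJ)/def2-SVP, for geometries and harmonic frequencies too; free energies are for an ideal gas at 1 atm, 298.15 K; in this class one molecule passes through the saddle point. Zero-point energy, thermal enthalpy and entropy all change on the way up; the first two changes, and minus the temperature times the third, make the electronic barrier a free energy of activation. This step shows 22.1 kcal/mol as electronic barrier and 20.6 kcal/mol in free energy, hence a correction of -1.5 kcal/mol. A lone molecule gives up neither its translation nor much of its rotation on the way up, so the entropy term stays small: -0.1 kcal/mol. With 290 of the class's steps counted the median correction is -1.6 kcal/mol; four in five range from -2.0 kcal/mol to -1.2 kcal/mol; the step told here lies inside that range. A margin of 0.4 kcal/mol around the electronic barrier less 1.6 kcal/mol took in at least four in five of these steps: keep it for a further step. What the median correction gives here, 20.5 kcal/mol, misses the computed 20.6 kcal/mol by 0.1 kcal/mol: inside the margin. On the same geometries the more reliable ωB97M-V/def2-TZVP gives this step an electronic barrier of 29.6 kcal/mol.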